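Let us put `C=[C:8]=[N:2][NH:4][CH2:5][CH:7](C)C` on the board and read it from left to right. A terminal methylene carbon is doubly bonded to C8, and C8 is doubly bonded to N2, so C8 carries two cumulated double bonds. N2 is singly bonded to N4, which bears one hydrogen. N4 holds the methylene carbon C5, and C5 holds C7, the methine carbon with two methyl groups. Now the product, `C=[C:8](/[N:2]=[NH+:4]\[CH2-:5])[CH:7](C)C`. The isopropyl carbon C7 sits on C8. The terminal methylene is still doubly bonded to C8. N2 is drawn doubly bonded to N4, N4 carries a formal positive charge and C5, now a terminal methylene, a formal negative one.

So the drawings tell us what has to happen. C7-C5 breaks, and C7-C8 forms: the isopropyl group leaves C5 and arrives at C8, across the chain made of N4 and N2. N2-C8 drops to a single bond.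

What do we want to know? How high does the energy go while the isopropyl group travels? Where on the way does the transition state lie? And does the change in the bonds come in one go or in separate stages?

Two conventions, then we walk. For the bonds, by bond order is meant the Wiberg bond order in the IAO basis, by charge the IAO charge. For the energies, unless something else is named, an energy here is an electronic energy at B3LYP-D3(BJ)/def2-SVP in the gas phase, and a barrier is counted from the minimum at the reactant end of the path.

We start at the reactant end and keep our eyes on C7 and its two partners, C5 and C8. In the calculation, 27% into the stretch of the path in which the bonds change, the electronic energy at B3LYP-D3(BJ)/def2-SVP in the gas phase stands at 52.9 kcal/mol above the minimum at the reactant end of the path; C7-C8 is 2.32 Å long (bond order 0.16), C7-C5 is 2.03 Å long (0.73).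

Next we look for the top of the path. There the computed profile has a 62.3 kcal/mol barrier in electronic energy above the minimum at the reactant end of the path at B3LYP-D3(BJ)/def2-SVP in the gas phase. A single point on the same geometries yields a 65.3 kcal/mol barrier in electronic energy above the minimum at the reactant end of the path at ωB97M-V/def2-TZVP//B3LYP-D3(BJ)/def2-SVP in the gas phase.

Where does that top lie? In the computed path the transition state comes at 50% of the stretch of the path in which the bonds change, and judged by how far the bond changes have come, the transition state is central.

What do the two contacts of C7 look like at this place? The optimised path says that 50% into the stretch of the path in which the bonds change, the electronic energy at B3LYP-D3(BJ)/def2-SVP in the gas phase stands at 62.3 kcal/mol above the minimum at the reactant end of the path; C7-C8 is 2.15 Å long (bond order 0.42), C7-C5 is 2.24 Å long (0.43).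

How do the two carbon-carbon bonds move through their change? For the one that is made, C7-C8 reaches half of its change at 54% of the stretch of the path in which the bonds change. For the one that is given up, C7-C5 reaches half of its change at 45% of that stretch. As for the number of stages, along the path the bonds change in one stage.

Now we go on to the product end and look once again at C7, at its distance to the methylene carbon that it has left and to the carbon that receives it. According to the calculation, 100% into the stretch of the path in which the bonds change, the electronic energy at B3LYP-D3(BJ)/def2-SVP in the gas phase stands at 34.3 kcal/mol above the minimum at the reactant end of the path; C7-C8 is 1.70 Å long (bond order 0.90), C7-C5 is 2.61 Å long (0.05).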